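Bonds to make and break in `CO/[C:2](=[N:8]\C)[N-:7][N+:1]#[C:5]c1ccc(F)cc1>>CO[c:2]1[n:8](C)[c:5](-c2ccc(F)cc2)[n:1][n:7]1`: C5-N8 is the one new bond, and none breaks outright.

The step drawn here, read from left to right, is a ring closure of an N-imidoyl nitrile imine to a 4H-1,2,4-triazole.

Note to self, reading the reactant along its open chain: a methoxy group sits on C2, C2 is double-bonded to N8, and N8 carries a methyl group. C2 is also single-bonded to N7, N7 is joined to N1, and N1 is triple-bonded to C5. The formal charges lie in the middle of this chain, minus on N7 and plus on N1. C5 carries a phenyl ring with fluorine para to the point of attachment. The two atoms that have to meet are N8 at one end of the chain and C5 at the other. C2 stands between N8 and N7, and its double bond has to be redrawn: C2-N8 drops to a single bond, and N7-C2 rises to a double bond. C5-N1 is drawn triple in the reactant and double in one Kekulé drawing of the product. What is new in the product is a five-membered ring of C2, N8, C5, N1 and N7, with no formal charges left. N8 now has three single bonds, to its methyl carbon, C2 and C5; C5 now bears N8, N1 and the fluorophenyl ring.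

Geometries from B3LYP-D3(BJ)/def2-SVP; on them electronic energies in the gas phase, barriers from the reactant at its lowest located minimum. 5.6 kcal/mol at B3LYP-D3(BJ)/def2-SVP, 5.7 kcal/mol at B3LYP-D3(BJ)/def2-TZVP: this step's barrier moves by +0.1 kcal/mol between the two. Eight of ten of the 65 steps of its class computed alike show a move between -0.5 kcal/mol and +0.2 kcal/mol, with a median of -0.2 kcal/mol: this step lies inside that span. Little comes from the class's median move, -0.2 kcal/mol, so look to the allowance; take the barrier at B3LYP-D3(BJ)/def2-SVP of a next step computed alike and add the median of its class; the barrier at B3LYP-D3(BJ)/def2-TZVP should lie within 0.4 kcal/mol of that: in the class itself that held for eight of ten or more of the steps. With nothing added this step's barriers at B3LYP-D3(BJ)/def2-SVP and at B3LYP-D3(BJ)/def2-TZVP lie 0.1 kcal/mol apart; once the median is added the distance is 0.3 kcal/mol (the sum: 5.4 kcal/mol): within the allowance; here the barrier at B3LYP-D3(BJ)/def2-SVP taken as it is lies nearer than the sum. This step is one of the 65 steps counted.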